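Question: for the addition of `C=CC[N+](=C)[O-]` to `C=C(C)C(F)(F)F`, what would somebody who sees only the structures say about the barrier, the lengths of the two new bonds and the position of the transition state, and what does the calculation give for each?

The forecaster pictured a cycloaddition in which both new bonds would be made in one event. It reasoned that the trifluoromethyl group should pull down the empty orbital of the alkene, and that this should bring the barrier somewhat below that of a plain alkene. Against this, the forecaster thought that the two substituents on the alkene carbon that receives the oxygen would hamper the approach of that oxygen. The forecaster concluded that the barrier should be an ordinary one for a cycloaddition of two separate molecules. On the lengths, the forecaster argued that the two methylene ends are open to each other and that their bond should be the one carried by the orbital match. The carbon-carbon contact was expected to be the tighter one at the saddle point, and the carbon-oxygen contact was expected to be the wider one. The forecaster judged that both contacts would still be long beside finished bonds and that the reaction should release free energy, so it expected an early transition state.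

Now the structures as drawn, written with labels as `C=CC[N+:4](=[CH2:5])[O-:2].C[C:7](C(F)(F)F)=[CH2:9]>>C=CC[N:4]1[CH2:5][CH2:9][C@@:7](C)(C(F)(F)F)[O:2]1`. In what follows, partner A is `C=CC[N+:4](=[CH2:5])[O-:2]`, which bears O2, N4 and C5, and partner B is `[CH2:9]=[C:7](C)C(F)(F)F`, which bears C7 and C9. C5-C9 forms and O2-C7 forms, and the product holds a ring of five atoms made of O2, N4, C5, C9 and C7. C5-N4 drops to a single bond, and C9-C7 drops to a single bond as well. C7 keeps its methyl group and its trifluoromethyl group and ends up bonded to O2. The allyl group on N4 takes no part.

The geometry comes before the energies. The reacting atoms form a ring of five atoms at the saddle point, and the arrangement is endo. Endo and exo go by the alkene's methyl group here, and not by its trifluoromethyl group. The optimised saddle point has C5-C9 measuring 2.15 Å at the transition state. The forecast of 2.18 Å for C5-C9 came out 0.03 Å too long, which counts as a hit. For scale, the path ends with C5-C9 measuring 1.53 Å at the product end of the path. The other contact to ask about is the one to oxygen, and here the calculation finds O2-C7 measuring 2.15 Å at the transition state. On that distance, the forecast of 2.40 Å for O2-C7 came out 0.25 Å too long. In the finished ring the same bond appears as O2-C7 measuring 1.43 Å at the product end of the path.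

The height of the saddle point is the next question, and it needs a convention: energies are given in free energy (harmonic, 1 atm) at B3LYP-D3(BJ)/def2-TZVP//B3LYP-D3(BJ)/def2-SVP in the gas phase, unless something else is named, and a barrier is counted from the separated molecules. The two partners must be bent out of their relaxed shapes and are paid back by their mutual interaction; in the computed split, the 14.5 kcal/mol of electronic energy to distort partner A, the 11.0 kcal/mol of electronic energy to distort partner B and the electronic interaction energy of -19.4 kcal/mol between them add up to the barrier of 6.1 kcal/mol in electronic energy above the separated molecules at B3LYP-D3(BJ)/def2-SVP in the gas phase. The climb that the question asks about comes out as a 27.2 kcal/mol barrier in free energy (harmonic, 1 atm) above the separated molecules at B3LYP-D3(BJ)/def2-TZVP//B3LYP-D3(BJ)/def2-SVP in the gas phase. The blind forecast of 22.0 kcal/mol for the barrier in free energy (harmonic, 1 atm) above the separated molecules at B3LYP-D3(BJ)/def2-TZVP//B3LYP-D3(BJ)/def2-SVP in the gas phase came out 5.2 kcal/mol too low. The product side shows a reaction energy of -8.2 kcal/mol in free energy (harmonic, 1 atm) between the separate, relaxed molecules of the two sides at B3LYP-D3(BJ)/def2-TZVP//B3LYP-D3(BJ)/def2-SVP in the gas phase.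

What remains is where on the path the saddle point stands. A word on the measures used: the charges are IAO charges and the bond orders are of Wiberg's kind, in the IAO basis, at B3LYP-D3(BJ)/def2-SVP. By these bond orders, C5-C9 stands at 42% of its change in bond order at the transition state, and O2-C7 stands at 32% of its change in bond order. Over the pair, the two forming bonds have made 37% of their change in bond order on average. As to the position of the saddle point, the blind forecast that the transition state would be early holds: this is an early transition state. B3LYP-D3(BJ)/def2-TZVP puts this step's reaction energy too high: on the same geometries ωB97M-V/def2-TZVP gives -19.7 kcal/mol in free energy.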